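At which carbon of `Br[C:7]#[CH:9]` does the sulfur of `C[S:1][OH:6]` end up, and how high is the barrier on each path?

Both paths start from these same two molecules, and they part at the triple bond. C7 carries the bromine and C9 carries a hydrogen, and the two ends of the triple bond differ in just that. S1 bears a methyl group and O6, and O6 bears H6. One path joins S1 to C7 and hands H6 to C9, as drawn in `Br[C:7]#[CH:9].C[S:1][OH:6]>>C[S@@:1]([C:7](Br)=[CH2:9])=[O:6]`. The other path joins S1 to C9 and hands H6 to C7, as drawn in `Br[C:7]#[CH:9].C[S:1][OH:6]>>C[S@:1](/[CH:9]=[CH:7]/Br)=[O:6]`. Each path forms two bonds and breaks one, all in the same step. The bond that breaks is O6-H6 on both paths. The new bonds are C7-S1 and C9-H6 on one path, and C9-S1 and C7-H6 on the other. In both products the link between C7 and C9 is drawn double, and the link between S1 and O6 has gone from single to double. The products differ in their substitution: on one path C7 ends up with both bromine and sulfur while C9 carries two hydrogens, and on the other path C7 carries bromine and a hydrogen while C9 carries sulfur and a hydrogen.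

Three things are open. What do the changing bonds measure at each transition state? How high is each barrier? And which of the changing bonds has moved furthest on each path?

Along the route that joins S1 to C7, the optimised structure has 1.62 Å for C9-H6 and 2.37 Å for C7-S1 and 1.07 Å for O6-H6 at the transition state of the sulfur at more substituted carbon path. Along the route that joins S1 to C9, the saddle-point structure has 1.56 Å for C7-H6 and 2.39 Å for C9-S1 and 1.09 Å for O6-H6 at the transition state of the sulfur at less substituted carbon path.

With the two structures in hand, the energies come in, and the setting, unless another is named: electronic energy, ωB97M-V/def2-TZVP//B3LYP-D3(BJ)/def2-SVP, the gas phase, with a barrier measured from the separated molecules. Set side by side, from the sulfur at less substituted carbon path to the sulfur at more substituted carbon path the barrier in electronic energy above the separated molecules at ωB97M-V/def2-TZVP//B3LYP-D3(BJ)/def2-SVP in the gas phase goes down by 2.3 kcal/mol, from 12.4 kcal/mol to 10.1 kcal/mol. On these two barriers, the sulfur at more substituted carbon path is favoured over the sulfur at less substituted carbon path, of the paths computed. What of the products on the two sides? The reaction energy in electronic energy between the separate, relaxed molecules of the two sides at ωB97M-V/def2-TZVP//B3LYP-D3(BJ)/def2-SVP in the gas phase on the sulfur at less substituted carbon path, -37.3 kcal/mol, and that on the sulfur at more substituted carbon path, -38.1 kcal/mol, are about the same.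

The transition states themselves come next, and for the change in their bonds, by bond order is meant the Wiberg bond order in the IAO basis, at B3LYP-D3(BJ)/def2-SVP. Where on the path do the two saddle points stand? The transition state is early in both paths. What do the two paths share at that point? The two paths are about the same in the O6-H6 distance and the mean share of their change in bond order that the three forming and breaking bonds have made, all at the transition state.

What remains is the order of the bonds within each path. Which bond has come furthest on the route to C7? C7-S1 is further along than C9-H6 at the transition state of the sulfur at more substituted carbon path, and at the transition state of the sulfur at more substituted carbon path, C7-S1 is further along than O6-H6. And the two bonds at H6 on this route? At the transition state of the sulfur at more substituted carbon path, O6-H6 and C9-H6 are about equally far along. The same questions go to the route to C9. At the transition state of the sulfur at less substituted carbon path, C9-S1 is further along than C7-H6, and C9-S1 is further along than O6-H6 at the transition state of the sulfur at less substituted carbon path. For the two bonds at H6 on this route, at the transition state of the sulfur at less substituted carbon path, O6-H6 and C7-H6 are about equally far along.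

How evenly do the three bonds move on each route? The route that joins S1 to C7 shows a synchronicity of 0.80 at the transition state of the sulfur at more substituted carbon path. The route that joins S1 to C9 shows a synchronicity of 0.85 at the transition state of the sulfur at less substituted carbon path.

One comparison remains, taken on the same two structures. The barrier in electronic energy above the separated molecules at B3LYP-D3(BJ)/def2-SVP in the gas phase on the sulfur at less substituted carbon path, 6.2 kcal/mol, is higher than that on the sulfur at more substituted carbon path, 4.1 kcal/mol.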